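`[CH3:9][OH:2].c1cc(C[CH:5]=[O:7])ccn1`

Let us start with what is drawn on the board. On one side stands methanol, `[CH3:9][OH:2]`: its carbon is C9, its oxygen is O2, H9 sits on C9 and H2 sits on O2. On the other side stands an aldehyde with C5 as its carbonyl carbon and O7 as its carbonyl oxygen. C5 carries one hydrogen and a methylene group, and that methylene carries the group that varies. One member written out in full, `[CH3:9][OH:2].c1cc(C[CH:5]=[O:7])ccn1>>[CH2:9]=[O:2].c1cc(C[CH2:5][OH:7])ccn1`, shows us the whole event.

Two new bonds form, H9-C5 and H2-O7. Two bonds break, H9-C9 and O2-H2. C9-O2 rises to a double bond, and C5-O7 drops to a single bond. Methanol leaves as `C=O`, and the aldehyde leaves as an alcohol. All four members share this set of changes at the same named atoms.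

What differs is the group on the methylene. One aldehyde carries a 4-pyridyl ring, `[O:7]=[CH:5]Cc1ccncc1`, and another a difluoromethyl group, `[O:7]=[CH:5]CC(F)F`. A third carries a 3-fluorophenyl ring, `[O:7]=[CH:5]Cc1cccc(F)c1`, and the fourth an isopropoxy group, `CC(C)OC[CH:5]=[O:7]`. We can sort these by what is drawn. Two members put a six-membered ring on the methylene, with a nitrogen in the ring of one and a fluorine on the ring of the other. The difluoromethyl member puts a carbon with two fluorines there, and the isopropoxy member puts an oxygen there. In every case the methylene stands between the varied group and C5.

From the structures alone, which member should have the easiest climb? The forecaster reasoned that the hydrogen moving onto C5 would set the height of the barrier. It reasoned that anything making C5 more electron-poor should lower that barrier. The forecaster reasoned that the difluoromethyl member would come lowest, since its fluorines should withdraw most strongly. The forecaster reasoned that the isopropoxy member would come next, since its oxygen should withdraw too and should accept a weak contact from the methanol hydroxyl. The forecaster thought that the two rings would act more weakly across the methylene. It thought that the 4-pyridyl ring would pull harder than the 3-fluorophenyl ring, which would leave the 3-fluorophenyl member with the highest barrier.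

Time to put energies on the board. Unless something else is named, an energy here is an electronic energy at ωB97M-V/def2-TZVP on geometries from B3LYP-D3(BJ)/def2-SVP in the gas phase, and a barrier is counted from the separated molecules. The blind forecast that the barriers would rise in the order the difluoromethyl member, the isopropoxy member, the 4-pyridyl member and the 3-fluorophenyl member does not hold: in rising order of the barrier in electronic energy above the separated molecules at ωB97M-V/def2-TZVP//B3LYP-D3(BJ)/def2-SVP in the gas phase: the isopropoxy member, 28.4 kcal/mol; the 4-pyridyl member, 29.6 kcal/mol, and the 3-fluorophenyl member, 29.7 kcal/mol, and the difluoromethyl member, 30.0 kcal/mol, about the same. Across the series we have a range of 1.6 kcal/mol between the lowest and the highest value of the barrier in electronic energy above the separated molecules at ωB97M-V/def2-TZVP//B3LYP-D3(BJ)/def2-SVP in the gas phase in the series.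

What else changes from member to member? We take the two sides of the reaction next, starting materials against products. In rising order of the reaction energy in electronic energy between the separate, relaxed molecules of the two sides at ωB97M-V/def2-TZVP//B3LYP-D3(BJ)/def2-SVP in the gas phase: the isopropoxy member, 0.9 kcal/mol; the difluoromethyl member, 2.8 kcal/mol, and the 4-pyridyl member, 2.9 kcal/mol, and the 3-fluorophenyl member, 3.1 kcal/mol, about the same.

Now the saddle point itself. The charges are IAO charges and the bond orders are of Wiberg's kind, in the IAO basis, at B3LYP-D3(BJ)/def2-SVP. The transition state is central in all four members. Bond orders put a figure on this: the four forming and breaking bonds have made 51% of their change in bond order on average at the transition state of the 4-pyridyl member, and the four forming and breaking bonds have made 50% of their change in bond order on average at the transition state of the difluoromethyl member. The four forming and breaking bonds have made 51% of their change in bond order on average at the transition state of the 3-fluorophenyl member, and the four forming and breaking bonds have made 50% of their change in bond order on average at the transition state of the isopropoxy member.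

How evenly do the bonds change? H9-C5, H2-O7, H9-C9 and O2-H2 are about equally far along at the transition state of the 4-pyridyl member, and the structure has a synchronicity of 0.99 at the transition state of the 4-pyridyl member. The other three show a synchronicity of 0.99 at the transition state of the difluoromethyl member, a synchronicity of 0.99 at the transition state of the 3-fluorophenyl member and a synchronicity of 0.99 at the transition state of the isopropoxy member.

H2 travels from O2 to O7 in every member. The two lengths to ask about are H2-O7 and O2-H2. The optimised structures show lengths of 1.18 Å for H2-O7 and 1.21 Å for O2-H2 at the transition state of the 4-pyridyl member and lengths of 1.19 Å for H2-O7 and 1.19 Å for O2-H2 at the transition state of the difluoromethyl member. Next come lengths of 1.17 Å for H2-O7 and 1.21 Å for O2-H2 at the transition state of the 3-fluorophenyl member and lengths of 1.18 Å for H2-O7 and 1.21 Å for O2-H2 at the transition state of the isopropoxy member.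

The other moving hydrogen is H9, on its way from C9 to C5. Computed charges give 0.09 e on H9 at the transition state of the 4-pyridyl member and 0.10 e on H9 at the transition state of the difluoromethyl member. Beside them we write 0.09 e on H9 at the transition state of the 3-fluorophenyl member and 0.10 e on H9 at the transition state of the isopropoxy member.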